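`CC(C)(C)[C@@H:1]1[C:7](C)=[CH:6][O:3]1>>CC(C)(C)/[CH:1]=[C:7](\C)[CH:6]=[O:3]`

`CC(=O)[C@@H:1]1[O:3][CH:6]=[C:7]1C>>CC(=O)/[CH:1]=[C:7](\C)[CH:6]=[O:3]`

Read from left to right, both reactions drawn here are of one class: each is a four-electron ring opening of a 2H-oxete.

One group separates the two structures: the tert-butyl member carries a tert-butyl group where the acetyl member carries an acetyl group. Each reactant is a four-membered ring of three carbons and one oxygen, with one carbon-carbon double bond in the ring. Going round it, C1 is joined to O3, O3 to C6, C6 to C7 by the double bond, and C7 back to C1. A methyl group stands on C7 in both. In both reactions O3-C1 breaks and the ring opens. C7-C1 rises to a double bond, O3-C6 rises to a double bond, and C6-C7 drops to a single bond. The changed group stands directly on C1, an atom of the breaking bond. Each product is an open chain with an aldehyde at C6. In the acetyl member the chain also holds a ketone carbonyl, next to C1.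

One set of geometries, from B3LYP-D3(BJ)/def2-SVP, serves both levels; the zero of both barriers is the reactant at its lowest located minimum; the numbers compared are electronic energies in the gas phase; a gap is called only where it is larger than 1.0 kcal/mol.

At B3LYP/def2-SVP the calculation gives 25.8 kcal/mol for the tert-butyl member and 27.0 kcal/mol for the acetyl member: the tert-butyl member has the lower barrier, by 1.2 kcal/mol.

At B3LYP-D3(BJ)/def2-SVP the barrier is 25.6 kcal/mol for the tert-butyl member and 27.0 kcal/mol for the acetyl member; between the two lies a gap of 1.4 kcal/mol, the tert-butyl member being the lower.

With the change of level the tert-butyl member's barrier moves by -0.2 kcal/mol and the acetyl member's by 0.0 kcal/mol; the gap between the two, counted as the acetyl member's barrier less the tert-butyl member's, changes from +1.2 kcal/mol to +1.4 kcal/mol, by 0.2 kcal/mol.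

With 368 pairs of 264 reactions of this class counted, barriers move by 0.5 kcal/mol in the median, gaps by 0.2 kcal/mol, each taken without its sign; in eight of ten pairs the gap moves by 0.4 kcal/mol at most; among the 294 pairs with a called gap at B3LYP/def2-SVP the order is the same at B3LYP-D3(BJ)/def2-SVP for 290, the other way round for none and too close to call for 4; this pair is one of those counted.

Where a further pair of the class comes in, what the gap is at B3LYP/def2-SVP serves as the estimate at B3LYP-D3(BJ)/def2-SVP, and eight of ten stay within 0.4 kcal/mol of that; against a gap's 0.2 kcal/mol, a barrier's own median move is 0.5 kcal/mol: twice as much or more; these numbers are on the change of level alone, not on how true either level is.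

With 0.2 kcal/mol, the move of this pair's gap lies within the allowance of 0.4 kcal/mol; the tert-butyl member has the lower barrier at B3LYP/def2-SVP and at B3LYP-D3(BJ)/def2-SVP alike: the order holds.

How often such an estimate holds was counted on some computed cases of the class; for further cases it may hold less often.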